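`C[O:4][C:1](=O)/[CH:9]=[N:3]/O`

In the reactant the methoxy group sits on the carbonyl carbon C1, and next to C1 stands C9, a carbon with one hydrogen, double-bonded to N3, which bears a hydroxy group: `C[O:4][C:1](=O)/[CH:9]=[N:3]/O>>C[O:4][CH:9]1[N:3](O)[C:1]1=O`. In this step a carbon-nitrogen bond forms, a carbon-oxygen bond forms, a carbon-oxygen bond breaks and a carbon-nitrogen double bond becomes a single bond; the steps of its class, steps that start from one molecule, taken from a public data set and computed anew, all share this pattern of bonds between the same elements. Membership goes by the changing bonds and by which of them share an atom, not by what else the molecule bears; the largest member has 9 non-hydrogen atoms.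

The reactant is an open chain, a methyl ester whose acyl carbon C1 is joined directly to the oxime carbon C9. O4 is the ester oxygen that carries the methyl group, and the other oxygen on C1 is the carbonyl oxygen. One molecule takes part, and no atom enters or leaves. O4 is the atom that changes its carbon partner: C1-O4 breaks and C9-O4 forms, which places the methoxy group on C9. N3 gains a bond to a further carbon as C1-N3 forms, and C9-N3 drops to a single bond. At the saddle point C1, O4, C9 and N3 form a ring of four atoms. The product holds a new three-membered ring of C1, C9 and N3, in which C1 bears the carbonyl oxygen, C9 the methoxy group and its hydrogen, and N3 the hydroxy group.

In this class one molecule passes through the saddle point; level, geometries and harmonic frequencies: B3LYP-D3(BJ)/def2-SVP, gas phase; both barriers count from the minimum at the reactant end of the path. A barrier with zero-point energy is the electronic barrier plus the change in the energy that vibrations retain at absolute zero. A correction of -3.6 kcal/mol leads from this step's barrier of 81.6 kcal/mol in electronic energy to 78.0 kcal/mol with zero-point energy. Four in five of 64 counted steps of the class show a correction from -3.2 kcal/mol to -1.3 kcal/mol, median -2.2 kcal/mol; this step's correction lies under that range. With 2.2 kcal/mol taken off, the electronic barrier met the barrier with zero-point energy within 1.0 kcal/mol in at least four of five counted steps; the same serves for a further step of the class. Tried on this step: 81.6 kcal/mol with 2.2 kcal/mol taken off comes to 79.4 kcal/mol; the calculation gives 78.0 kcal/mol: 1.4 kcal/mol off, outside the margin.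

How often such an estimate holds was counted on some computed cases of the class; for further cases it may hold less often.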